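In the reactant `CCO[C:9](=O)[CH-:4][N+:7](C)(C)[CH2:1][CH:2]=[CH2:3]` the carbon C4 carries a formal negative charge and sits between two groups: the ester carbon C9 on one side and the positively charged nitrogen N7 on the other. N7 bears two methyl groups and, through C1, an allyl chain that runs from C1 over C2 to the terminal methylene C3. In the product `CCO[C:9](=O)[C@H:4]([CH2:3][CH:2]=[CH2:1])[N:7](C)C` the allyl chain is attached to C4 by its other end, and N7 is a neutral dimethylamino nitrogen. Reading the two drawings against each other gives the bond changes. C3-C4 forms, and C1-N7 breaks. C2-C1 rises to a double bond, while C3-C2 drops to a single bond. The formal charges on C4 and N7 are both gone in the product, and C4 becomes a stereocentre.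

The saddle point of this step and the minima on both sides were optimised at B3LYP-D3(BJ)/def2-SVP; every other level discussed below is a single point on those geometries. Two questions are open. How high is the barrier at the level of the geometries? And by how much does that number differ when other levels are applied to the same structures?

As a convention, energies are given in electronic energy at B3LYP-D3(BJ)/def2-SVP in the gas phase, unless something else is named, and a barrier is counted from the reactant at its lowest located minimum. For the step itself the calculation finds a barrier of 8.6 kcal/mol in electronic energy above the reactant at its lowest located minimum at B3LYP-D3(BJ)/def2-SVP in the gas phase. Beside it stands a reaction energy in electronic energy between the separate, relaxed molecules of the two sides at B3LYP-D3(BJ)/def2-SVP in the gas phase that comes to -37.3 kcal/mol.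

The levels built on the same functional name come next. The single point with the Pople-type basis yields a barrier of 10.3 kcal/mol in electronic energy above the reactant at its lowest located minimum at B3LYP/6-31G(d)//B3LYP-D3(BJ)/def2-SVP in the gas phase. As for the shift, set against B3LYP-D3(BJ)/def2-SVP, B3LYP/6-31G(d)//B3LYP-D3(BJ)/def2-SVP raises the barrier, counted from the reactant at its lowest located minimum, by 1.7 kcal/mol, both in electronic energy in the gas phase. With the triple-zeta basis the computed value is a barrier of 8.7 kcal/mol in electronic energy above the reactant at its lowest located minimum at B3LYP-D3(BJ)/def2-TZVP//B3LYP-D3(BJ)/def2-SVP in the gas phase. Here, set against B3LYP-D3(BJ)/def2-SVP, B3LYP-D3(BJ)/def2-TZVP//B3LYP-D3(BJ)/def2-SVP moves the barrier, counted from the reactant at its lowest located minimum, by 0.1 kcal/mol, which counts as about the same, both in electronic energy in the gas phase.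

The range-separated levels form the second group, again taken one basis set at a time. On the basis set of the geometries, set against B3LYP-D3(BJ)/def2-SVP, ωB97X-D/def2-SVP//B3LYP-D3(BJ)/def2-SVP raises the barrier, counted from the reactant at its lowest located minimum, by 5.1 kcal/mol, both in electronic energy in the gas phase. For the companion level with diffuse functions, set against B3LYP-D3(BJ)/def2-SVP, ωB97X-D/6-311+G(d,p)//B3LYP-D3(BJ)/def2-SVP raises the barrier, counted from the reactant at its lowest located minimum, by 5.1 kcal/mol, both in electronic energy in the gas phase. What does the remaining level give for this saddle point? Its single points give a barrier of 14.8 kcal/mol in electronic energy above the reactant at its lowest located minimum at ωB97M-V/def2-TZVP//B3LYP-D3(BJ)/def2-SVP in the gas phase. Against the starting value, set against B3LYP-D3(BJ)/def2-SVP, ωB97M-V/def2-TZVP//B3LYP-D3(BJ)/def2-SVP raises the barrier, counted from the reactant at its lowest located minimum, by 6.2 kcal/mol, both in electronic energy in the gas phase. The reaction energy was evaluated there too, and the result is a reaction energy in electronic energy between the separate, relaxed molecules of the two sides at ωB97M-V/def2-TZVP//B3LYP-D3(BJ)/def2-SVP in the gas phase that comes to -36.7 kcal/mol.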